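I start at the reactant end of the path, where no bond has changed yet. The step as drawn is `CCC[SiH2:1][CH2:2][C:4]#[N:7]>>CCC[SiH2:1][N:7]=[C:4]=[CH2:2]`. I read the left side atom by atom. A propyl chain sits on Si1. Si1 also carries two hydrogens. Si1 is bonded to C2, a methylene carbon. C2 is bonded to C4. C4 is the carbon of the cyano group, and it is triple-bonded to N7. N7 is terminal, bonded to C4 alone.

Now the right side. The propyl chain is still on Si1, and the two hydrogens are still there. Si1 is now bonded to N7. N7 is double-bonded to C4. C4 is double-bonded to C2. C2 is a methylene end and keeps its two hydrogens. C4 carries no hydrogen on either side. Nothing leaves and nothing joins. Si1 is bonded to C2 on the left and to N7 on the right, and C4 stands between those two atoms.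

As drawn, from left to right, this step is a 1,3 shift of silicon from carbon to nitrogen in alpha-silyl nitriles.

I write down the bonds. Si1-N7 forms. Si1-C2 breaks. In the drawing, C4-N7 drops to a double bond and C2-C4 rises to a double bond. That is one bond formed and one broken at Si1, and the rest is a shift of bonding inside the chain. What I want from the path is plain: the place of the transition state and the height of the barrier.

I fix my terms now. Unless something else is named, an energy here is an electronic energy at B3LYP-D3(BJ)/def2-SVP in the gas phase and a barrier is counted from the minimum at the reactant end of the path. Bond orders are Wiberg bond orders in the IAO basis and charges are IAO charges.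

I go onto the climb and look at Si1, with C2 and N7 as its two partners. At 25% of the stretch of the path in which the bonds change, the electronic energy at B3LYP-D3(BJ)/def2-SVP in the gas phase is 48.8 kcal/mol above the minimum at the reactant end of the path, with Si1-N7 at 2.47 Å (bond order 0.09), Si1-C2 at 2.19 Å (0.50).

Now the top. Where does the transition state lie? 37% of the stretch of the path in which the bonds change lies before the transition state. How high does it stand? The calculation gives a 55.3 kcal/mol barrier at B3LYP-D3(BJ)/def2-SVP in the gas phase, in electronic energy, above the minimum at the reactant end of the path. Right beside it stands a 52.1 kcal/mol barrier at ωB97M-V/def2-TZVP//B3LYP-D3(BJ)/def2-SVP in the gas phase, in electronic energy, above the minimum at the reactant end of the path. How far has the change in bond order come at the transition state? The two forming and breaking bonds have made 48% of their change in bond order at the transition state, on average: by that measure (under 40% early, over 60% late) it is central; where it lies on the way, in per cent of the stretch, is another measure. Along the path the bonds change in one stage.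

I go over the top and return to Si1-N7 and Si1-C2. At 100% of the stretch of the path in which the bonds change, the electronic energy at B3LYP-D3(BJ)/def2-SVP in the gas phase is 15.7 kcal/mol above the minimum at the reactant end of the path, with Si1-N7 at 1.80 Å (bond order 0.76), Si1-C2 at 3.40 Å (0.03). The point at 100% of that stretch is not the path's end: its energy stands 6.9 kcal/mol above the minimum at the product end of the path. For this step I get a reaction energy of 8.8 kcal/mol at B3LYP-D3(BJ)/def2-SVP in the gas phase, in electronic energy, between the minima at the two ends of the path.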